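Start at the reactant end of the path, before any bond has started to change, with the whole reaction written out: `C[N-:2][N+:7]#[C:4]C(F)(F)F.C1CC1[C:9]#[CH:1]>>C[n:2]1[n:7][c:4](C(F)(F)F)[cH:1][c:9]1C1CC1`. As drawn, from left to right, this step is a 1,3-dipolar cycloaddition of a nitrile imine to an alkyne.

A synthetic chemist reads the left side as two molecules, each with a clear job. One of them, `C[N-:2][N+:7]#[C:4]C(F)(F)F`, is the nitrile imine, and three of its atoms take part: N2, N7 and C4. N2 carries the formal negative charge and a methyl group. N7 stands between N2 and C4, carries the formal positive charge and bears no group of its own. C4 is joined to N7 by a triple bond as drawn, and it bears the trifluoromethyl group, a carbon with three fluorines on it.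

The other molecule, `[CH:1]#[C:9]C1CC1`, is the alkyne, and its triple bond sits at the end of the chain. C1 is the end carbon and carries one hydrogen. C9 is the inner alkyne carbon, and it bears the cyclopropyl group, a three-membered carbon ring joined to C9 through one of its ring carbons.

Now the connections. Two bonds form, and both link one molecule to the other. C4-C1 forms between the carbon with the trifluoromethyl group and the carbon with the hydrogen. N2-C9 forms between the nitrogen with the methyl group and the carbon with the cyclopropyl group. C4-N7 and C1-C9 are triple bonds as drawn on the left, and each stands as a ring bond of the product on the right. N7-N2 stays linked through the whole step and is a ring bond of the product as well. At the saddle point the reacting atoms N2, N7, C4, C1 and C9 form a ring of five atoms.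

The right side is `C[n:2]1[n:7][c:4](C(F)(F)F)[cH:1][c:9]1C1CC1`, a pyrazole. Walking round its five-membered ring, one meets N2 with the methyl group, N7 with no group, C4 with the trifluoromethyl group, C1 with its hydrogen and C9 with the cyclopropyl group. The methyl and cyclopropyl groups stand on neighbouring ring atoms, N2 and C9, and the hydrogen on C1 stands next to the trifluoromethyl group on C4. No group leaves, and every atom of both molecules ends up in the product.

How far have C4-C1 and N2-C9 come when the path reaches its saddle point?

Counted from the complex of the two partners, the energies are electronic, at B3LYP-D3(BJ)/def2-SVP in the gas phase; how far a bond has come is measured by the share made of its change in Wiberg bond order from end to end of the path. This step's barrier is 11.2 kcal/mol and its reaction energy -109.4 kcal/mol. The saddle point in numbers: C4-C1 2.28 Å (bond order 0.23) and N2-C9 2.60 Å (bond order 0.13). The 149 steps of its class, computed alike, have a median of 15% for how far the two forming bonds have come at the saddle point, and eight of ten lie between 13% and 17%; here it is 14% on the mean: this step lies at the lower edge of that span, within a point of its end. Up to a reaction energy of -107.9 kcal/mol, their median, these steps make up the more downhill half, with saddle points at a median of 14%; the other half at 16%: 2 points apart, the more downhill half the less far along, but step by step the tie is weak (a correlation of +0.44 between reaction energy and progress; under +0.50): in this class the two halves do not part clearly; this step is of the more downhill half. Three classes, computed alike and ordered by their median reaction energies, each with that median and, behind it, the median of how far the bonds have come at its saddle points: this step's class, 149 steps: -107.9 kcal/mol, 15%; a 1,3-dipolar cycloaddition of an azimine to an alkene, 45 steps: -26.9 kcal/mol, 39%; a [2+2] cycloreversion of a beta-lactone to a ketene and a carbonyl compound, 143 steps: +25.4 kcal/mol, 62%. Within 2 points of the median of this step's class: there lie eight of ten or more of its steps, and so much a next step of the class has to allow for.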